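`CC(=O)c1ccc(-[n:8]2[n:6][n:9][c:3](C)[n:2]2)cc1`

Nothing here is taken on trust, so begin with the drawing. The five-membered ring holds N8, N6, N9, C3 and N2. N8 carries the aryl group, a benzene ring with an acetyl group para to the ring nitrogen, and C3 carries a methyl group. N2 stands between N8 and C3, and N6 and N9 are neighbours on the far side of the ring. The step as drawn is `CC(=O)c1ccc(-[n:8]2[n:6][n:9][c:3](C)[n:2]2)cc1>>CC(=O)c1ccc([N-:8][N+:2]#[C:3]C)cc1.[N:6]#[N:9]`. The step drawn here, read from left to right, is a loss of dinitrogen from a 2,5-disubstituted tetrazole to a nitrile imine. C3-N9 and N8-N6 break, and N6 and N9 leave as dinitrogen. No bond forms.

The forecaster reasoned that the products would lie above the reactant in electronic energy. It concluded that the transition state would lie late, with both breaking bonds already long. It judged that breaking the ring would repay scarcely any of the electronic cost, and it reasoned that this cost would fix the barrier. The forecaster thought N8-N6 the weaker of the two breaking bonds. It reasoned that N8 would hand negative charge to the aryl ring with its para acetyl group as that bond stretched. It expected the methyl group on C3 to hold C3 to N9 a little longer. The forecaster concluded that N8-N6 would lengthen first and that C3-N9 would follow. It expected all of this to run in a single stage through one transition state, with no intermediate.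

Now the calculation, and its terms: barriers are counted from the minimum at the reactant end of the path; unless something else is named they are given in electronic energy, in the gas phase, at B3LYP-D3(BJ)/def2-SVP. The charges are IAO charges and the bond orders are of Wiberg's kind, in the IAO basis.

How do C3-N9 and N8-N6 stand near the reactant end? 1% into the stretch of the path in which the bonds change, the electronic energy at B3LYP-D3(BJ)/def2-SVP in the gas phase stands at 10.3 kcal/mol above the minimum at the reactant end of the path; C3-N9 is 1.37 Å long (bond order 1.28), N8-N6 is 1.43 Å long (1.16).

Does the path pause at an intermediate on its way? The blind forecast that the path would run in one stage holds: the path has a single stage.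

And where does the transition state lie? The transition state lies at 60% of the stretch of the path in which the bonds change. The blind forecast that the transition state would be late holds: judged by how far the bond changes have come, the transition state is late.

How high is that saddle? The saddle carries a barrier of 37.6 kcal/mol in electronic energy above the minimum at the reactant end of the path at B3LYP-D3(BJ)/def2-SVP in the gas phase. Beside it stands a barrier of 45.4 kcal/mol in electronic energy above the minimum at the reactant end of the path at ωB97M-V/def2-TZVP//B3LYP-D3(BJ)/def2-SVP in the gas phase. On the height, the blind forecast of 40.0 kcal/mol for the barrier in electronic energy above the minimum at the reactant end of the path at B3LYP-D3(BJ)/def2-SVP in the gas phase was 2.4 kcal/mol too high.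

Do C3-N9 and N8-N6 change in step? N8-N6 reaches half of its change at 31% of the stretch of the path in which the bonds change, and C3-N9 reaches half of its change at 55% of that stretch. As for the sequence, the blind forecast that N8-N6 would change before C3-N9 along the path holds: along the path C3-N9 lags behind N8-N6.

What remains of C3-N9 and N8-N6 at the last point worth checking? 97% into the stretch of the path in which the bonds change, the electronic energy at B3LYP-D3(BJ)/def2-SVP in the gas phase stands at 25.3 kcal/mol above the minimum at the reactant end of the path; C3-N9 is 2.40 Å long (bond order 0.07), N8-N6 is 2.47 Å long (0.07). At 97% of that stretch the path is not yet at its end: the energy there lies 8.9 kcal/mol above the minimum at the product end of the path. The calculation gives a reaction energy of 16.4 kcal/mol in electronic energy between the minima at the two ends of the path at B3LYP-D3(BJ)/def2-SVP in the gas phase.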